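Start with the drawing. The diene `CS/[CH:7]=[CH:5]/[CH:9]=[CH2:8]` carries a methylthio group on C7, and its other end, C8, is a plain methylene. The partner is an aldehyde, and the aldehyde is the one thing that varies: `Clc1ccccc1[CH:2]=[O:1]` has a 2-chlorophenyl group on the carbonyl carbon C2, and `C1CC([CH:2]=[O:1])C1` has a cyclobutyl group on that same carbon. For the first member the step is drawn as `CS/[CH:7]=[CH:5]/[CH:9]=[CH2:8].Clc1ccccc1[CH:2]=[O:1]>>CS[C@H:7]1[CH:5]=[CH:9][CH2:8][C@H:2](c2ccccc2Cl)[O:1]1`. C8-C2 forms and C7-O1 forms, closing a six-membered ring that contains one oxygen. In the same step C2-O1 drops to a single bond, C5-C7 and C8-C9 drop to single bonds, and C9-C5 rises to a double bond. The varied group sits directly on C2, an atom that gains a bond.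

The forecaster reasoned that only the aldehyde could make a difference here. It argued that the barrier should fall as the carbonyl becomes more electron-poor. The ring and its chlorine should make C2 more electrophilic. It expected the cyclobutyl group to leave C2 less electrophilic, and it thought nothing in that aldehyde would make up for this. The forecaster concluded that the 2-chlorophenyl member would have the lower barrier, and it guessed the size of the gap as well.

Here the level is ωB97M-V/def2-TZVP//B3LYP-D3(BJ)/def2-SVP in the gas phase, energies are told in electronic energy and a barrier is measured from the separated molecules, save where something else is named. The blind forecast that the 2-chlorophenyl member would have the lower barrier holds: the barrier in electronic energy above the separated molecules at ωB97M-V/def2-TZVP//B3LYP-D3(BJ)/def2-SVP in the gas phase for the 2-chlorophenyl member, 20.3 kcal/mol, is lower than that for the cyclobutyl member, 21.6 kcal/mol. As to the size of the gap, the blind forecast of 2.5 kcal/mol for the gap by which the 2-chlorophenyl member would lie below the other, both barriers taken in electronic energy above the separated molecules at ωB97M-V/def2-TZVP//B3LYP-D3(BJ)/def2-SVP in the gas phase, came out 1.2 kcal/mol too large, which counts as a hit. Going from one member to the other, the barrier in electronic energy above the separated molecules at ωB97M-V/def2-TZVP//B3LYP-D3(BJ)/def2-SVP in the gas phase of the cyclobutyl member lies 1.3 kcal/mol above that of the 2-chlorophenyl member.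

Now for the transition states themselves. Both are exo, with the reacting atoms in a ring of six. The bond orders are of Wiberg's kind, in the IAO basis, at B3LYP-D3(BJ)/def2-SVP. The varied group stands on C2, and the new bond on that carbon is C8-C2. The two members are about the same in the mean share of their change in bond order that the two forming bonds have made and the share of its change in bond order that C8-C2 has made, all at the transition state. The other new bond is C7-O1, which joins the aldehyde's oxygen to the carbon bearing sulfur. The share of its change in bond order that C7-O1 has made at the transition state of the 2-chlorophenyl member, 32%, is larger than that at the transition state of the cyclobutyl member, 26%. Taking each member alone, C8-C2 is further along than C7-O1 at the transition state of the 2-chlorophenyl member, and at the transition state of the cyclobutyl member, C7-O1 is less advanced than C8-C2.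

How evenly do the two new bonds grow in each case? The synchronicity at the transition state of the cyclobutyl member, 0.66, is smaller than that at the transition state of the 2-chlorophenyl member, 0.75.

And where does the step end? The reaction energy in electronic energy between the separate, relaxed molecules of the two sides at ωB97M-V/def2-TZVP//B3LYP-D3(BJ)/def2-SVP in the gas phase for the cyclobutyl member, -30.7 kcal/mol, is lower than that for the 2-chlorophenyl member, -29.1 kcal/mol.

Finally, the barrier in electronic energy above the separated molecules at B3LYP-D3(BJ)/def2-SVP in the gas phase for the cyclobutyl member, 17.3 kcal/mol, is higher than that for the 2-chlorophenyl member, 16.0 kcal/mol.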